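At the reactant end of the path, before any bond has started to change, there are two separate molecules, and the step as drawn runs `CC(=O)[C:6](C)=[N+:1]=[N-:8].N#C[C:9]#[CH:4]>>CC(=O)[C@@:6]1(C)[N:1]=[N:8][C:9](C#N)=[CH:4]1`. The step drawn here, read from left to right, is a 1,3-dipolar cycloaddition of a diazo compound to an alkyne.

Start with the diazo compound, `CC(=O)[C:6](C)=[N+:1]=[N-:8]`. Its carbon C6 carries a methyl group and an acetyl group, and it has no hydrogen on it. The carbonyl of that acetyl group stands right next to C6. C6 is doubly bonded to N1, which bears the formal positive charge, and N1 is doubly bonded to the end nitrogen N8, which bears the formal negative charge.

The other molecule, `N#C[C:9]#[CH:4]`, is a small alkyne. Its triple bond runs between C9 and C4. C4 is the open end and carries one hydrogen; C9 carries a cyano group, attached through the cyano carbon. That is the whole molecule: three carbons and one nitrogen in a row, plus that hydrogen.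

Now read across to the product, `CC(=O)[C@@:6]1(C)[N:1]=[N:8][C:9](C#N)=[CH:4]1`. Two new bonds are needed to close it. C6-C4 forms, joining the diazo carbon to the hydrogen-bearing end of the alkyne. N8-C9 forms, joining the end nitrogen to the alkyne carbon that holds the cyano group. No bond breaks outright. C6-N1 drops to a single bond. C4-C9 drops to a double bond. N1-N8 is drawn as a double bond on both sides of the arrow.

The product is a ring of five atoms, C6, N1, N8, C9 and C4, with the two nitrogens side by side, and both formal charges are gone. C6 is now a ring carbon with four single bonds, to the methyl group, the acetyl group, N1 and C4, and it is a stereocentre as drawn. C9 keeps the cyano group and C4 keeps its hydrogen.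

Between the two ends lies the saddle point, where the reacting atoms form a ring of five atoms, with the acetyl carbonyl s-trans to the C6-N1 double bond. How far along the path does that saddle point lie, and where does it stand among steps of the same class?

A bond's progress is the share made of its change in Wiberg bond order from end to end of the path; the energies, electronic, in the gas phase, at B3LYP-D3(BJ)/def2-SVP, count from the complex of the two partners. This step's barrier is 18.1 kcal/mol and its reaction energy -35.1 kcal/mol. The saddle point has C6-C4 at 2.10 Å (bond order 0.36) and N8-C9 at 2.42 Å (bond order 0.21). At the saddle point the two forming bonds have come 28% of their way on the mean; its class, 233 steps computed alike, has a median of 27%, with eight of ten from 23% to 30%: this step lies inside that span. Halved at the median of their reaction energies, -44.0 kcal/mol, these steps show a median of 25% at the saddle points of the more downhill half and of 28% in the other half: in this class the bonds have come less far at the saddle points of the more downhill steps; this step is of the less downhill half. Taken class by class, 87 classes computed alike: the classes' saddle points lie at a median of 27% in the third with the most downhill median reaction energies (-107.9 kcal/mol to -31.5 kcal/mol), 39% in the middle third, 51% in the third at the uphill end (-9.5 kcal/mol to +39.7 kcal/mol); this step's class, at -44.0 kcal/mol, belongs to the first third; for related steps textbooks know this direction, the more downhill the earlier the saddle point, as the Hammond postulate. In this step's class the bonds have come within 4 points of the class's median in eight of ten or more of the steps: so much to allow for on a next step of the class; less far the more downhill that next step is. On the same geometries the more reliable ωB97M-V/def2-TZVP puts this step's reaction energy about 6 kcal/mol lower than B3LYP-D3(BJ)/def2-SVP does, which would make it about -41 kcal/mol. At ωB97M-V/def2-TZVP the median reaction energy for this step's class would be about -49 kcal/mol in place of -44.0 kcal/mol.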